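The bonds to settle in `F[C:6]1=[CH:2][CH2:1][CH2:4]1>>F[C:6]([CH:2]=[CH2:1])=[CH2:4]` are C1-C4, C1-C2, C6-C4 and C2-C6. The step drawn here, read from left to right, is an electrocyclic ring opening of a cyclobutene. The reactant, `F[C:6]1=[CH:2][CH2:1][CH2:4]1`, is a neutral ring of four carbons, and all four are labelled. Going round it, C6 is joined to C2, C2 to C1, C1 to C4, and C4 back to C6. The one double bond of the ring is C2-C6. C6 bears the fluorine and has no hydrogen. C2 bears one hydrogen. C1 and C4 are methylene carbons with two hydrogens each, and they are bonded to one another on the side of the ring opposite the double bond. The fluorine is the only substituent on the ring; every other position is filled by hydrogen.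

One bond breaks: C1-C4, the single bond between the two methylene carbons. The other three changes are in bonds that stay in place between the same atoms, and each of those changes its order. C1-C2, drawn single in the reactant, rises to a double bond. C6-C4, also drawn single, rises to a double bond. C2-C6 drops to a single bond. Each carbon keeps the hydrogens it started with, and the fluorine stays on C6. The product, `[CH2:1]=[CH:2][C:6](=[CH2:4])F`, is an open chain with no ring: a diene whose four carbons run C1, C2, C6, C4, with its two new double bonds ending in the methylene carbons C1 and C4, and with fluorine on the inner carbon C6.

Counted from the reactant at its lowest located minimum: electronic energies, gas phase, geometries from B3LYP-D3(BJ)/def2-SVP throughout. +2.1 kcal/mol: by so much this step's barrier moves from B3LYP-D3(BJ)/def2-SVP, 35.9 kcal/mol, to ωB97M-V/def2-TZVP, 38.0 kcal/mol. In its class, 208 steps computed alike, the same change comes to +3.4 kcal/mol in the median and to between +1.7 kcal/mol and +4.7 kcal/mol in eight of ten: this step lies inside that span. The barrier at B3LYP-D3(BJ)/def2-SVP with the class's median added came within 1.7 kcal/mol of the barrier at ωB97M-V/def2-TZVP in eight of ten or more of these steps: allow for as much on a next step of the class. For this step too the sum came within the allowance: 39.3 kcal/mol, 1.3 kcal/mol from its barrier at ωB97M-V/def2-TZVP.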